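Both reactions start from the same dipole, `COC(=O)[N-:4][N+:3](C)=[CH2:9]`, in which the methylene carbon C9 is double-bonded to N3, N3 carries a methyl group, and N4 carries a methoxycarbonyl group. Its alkene partner is `COC(=O)O[CH:2]=[CH2:5]` in one member and `C1CC1[CH:2]=[CH2:5]` in the other: C5 is a bare methylene end in both, and C2 carries the group that varies, methoxycarbonyloxy or cyclopropyl. The two reactions as drawn are `COC(=O)[N-:4][N+:3](C)=[CH2:9].COC(=O)O[CH:2]=[CH2:5]>>COC(=O)O[C@@H:2]1[N:4](C(=O)OC)[N:3](C)[CH2:9][CH2:5]1` and `COC(=O)[N-:4][N+:3](C)=[CH2:9].C1CC1[CH:2]=[CH2:5]>>COC(=O)[N:4]1[N:3](C)[CH2:9][CH2:5][C@H:2]1C1CC1`. C9-C5 and N4-C2 are the two bonds that form and close the product ring, while C9-N3 drops to a single bond and C5-C2 drops to a single bond. The varied group stands on C2, an atom that gains a bond, and C5, its neighbour, gains a bond as well. The groups on N3 and N4 are common to both members.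

How high is the barrier with each group? What happens at C2 and at C5 at the transition state? Where does each step end?

Unless something else is named, barriers are counted from the separated molecules and given in electronic energy, in the gas phase, at ωB97M-V/def2-TZVP//B3LYP-D3(BJ)/def2-SVP. Each member's transition state is the exo one; the endo paths are not compared here. In the calculation, going from the cyclopropyl member to the methoxycarbonyloxy member lowers the barrier in electronic energy above the separated molecules at ωB97M-V/def2-TZVP//B3LYP-D3(BJ)/def2-SVP in the gas phase by 3.4 kcal/mol, from 8.0 kcal/mol to 4.6 kcal/mol.

Now each member's transition state. By bond order is meant the Wiberg bond order in the IAO basis, by charge the IAO charge, at B3LYP-D3(BJ)/def2-SVP. For the optimised structures, the transition state is early in both members. C2 carries the varied group, and N4-C2 is then the bond to look at. At this carbon, the charge on C2 at the transition state of the methoxycarbonyloxy member, 0.10 e, is more positive than that at the transition state of the cyclopropyl member, -0.05 e. Then comes C9-C5, the bond at the neighbouring alkene carbon. The methoxycarbonyloxy member shows C5 with a charge of -0.35 e at the transition state of the methoxycarbonyloxy member, and the cyclopropyl member shows C5 with a charge of -0.33 e at the transition state of the cyclopropyl member. What of the dipole atoms C9 and N4, and of the progress of the two new bonds? The two members are about the same in the mean share of their change in bond order that the two forming bonds have made, the charge on C9, the charge on N4 and the synchronicity, all at the transition state.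

At the end of the path, the reaction energy in electronic energy between the separate, relaxed molecules of the two sides at ωB97M-V/def2-TZVP//B3LYP-D3(BJ)/def2-SVP in the gas phase for the methoxycarbonyloxy member, -55.6 kcal/mol, is lower than that for the cyclopropyl member, -52.7 kcal/mol. For the method that gave the geometries, the barrier in electronic energy above the separated molecules at B3LYP-D3(BJ)/def2-SVP in the gas phase for the cyclopropyl member, 1.7 kcal/mol, is higher than that for the methoxycarbonyloxy member, -1.5 kcal/mol.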